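`FC(F)(F)[C:4]([CH:6]=[CH2:8])=[CH2:5].CN1C(=O)[CH:9]=[CH:1]C1=O`

Bonds to make: C8-C9 and C5-C1, in `FC(F)(F)[C:4]([CH:6]=[CH2:8])=[CH2:5].CN1C(=O)[CH:9]=[CH:1]C1=O>>CN1C(=O)[C@@H:9]2[CH2:8][CH:6]=[C:4](C(F)(F)F)[CH2:5][C@@H:1]2C1=O`. The step drawn here, read from left to right, is a Diels-Alder reaction. Nothing gets broken outright here; the other four bonds on my list only change order. The diene is a chain of four carbons, C5, C4, C6, C8, with double bonds C4-C5 and C8-C6 and a single bond C6-C4 between them. C5 and C8 are its methylene ends, C6 carries one hydrogen, and C4 carries the trifluoromethyl group and no hydrogen. Note the group's position: on an inner carbon of the chain, directly bonded to C5. The dienophile is a ring of five atoms: a nitrogen bearing a methyl group, two carbonyl carbons attached to that nitrogen, and C9 and C1, joined by the double bond. C9 and C1 each carry one hydrogen and one carbonyl carbon. So C8 pairs with C9, and C5 pairs with C1. C9-C1 drops to a single bond, C4-C5 and C8-C6 each drop to a single bond, and C6-C4 rises to a double bond. New in the product: a six-membered carbocycle, C8, C9, C1, C5, C4, C6, sharing C9-C1 with the imide ring. The trifluoromethyl group now sits on an alkene carbon, and C9 and C1 are drawn as stereocentres, each bearing one hydrogen. At the saddle point the reacting atoms form a ring of six atoms, and the transition state is endo. Both barriers are electronic energies in the gas phase, counted from the separated molecules, on geometries from B3LYP-D3(BJ)/def2-SVP. This step's barrier reads 15.8 kcal/mol at B3LYP/def2-SVP and 3.5 kcal/mol at B3LYP-D3(BJ)/def2-SVP, a move by -12.3 kcal/mol. Of its class 3,831 steps are computed alike: for them that move has a median of -10.5 kcal/mol, and eight of ten lie between -12.3 kcal/mol and -9.0 kcal/mol: this step lies at the lower edge of that span. Add the class's median to a barrier at B3LYP/def2-SVP: in eight of ten or more of these steps the sum lay within 1.8 kcal/mol of the barrier at B3LYP-D3(BJ)/def2-SVP; on a next step of the class allow for as much. For this step the sum is 5.3 kcal/mol and the barrier at B3LYP-D3(BJ)/def2-SVP 3.5 kcal/mol: 1.8 kcal/mol apart, within the allowance.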